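`C[C:9]1(C)[C:2](=O)[O:7][C@H:3]1C1OCCO1`

Two methyl groups sit on C9, and C3 carries one hydrogen and a five-membered ring with two oxygen atoms, attached through the ring carbon that bears both of those oxygens. C2, which lies between C9 and O7, carries the carbonyl oxygen. The step as drawn is `C[C:9]1(C)[C:2](=O)[O:7][C@H:3]1C1OCCO1>>C[C:9](C)=[C:2]=O.C1COC([CH:3]=[O:7])O1`. The step drawn here, read from left to right, is a [2+2] cycloreversion of a beta-lactone to a ketene and a carbonyl compound. The reactant, `C[C:9]1(C)[C:2](=O)[O:7][C@H:3]1C1OCCO1`, has a four-membered ring made up of C2, O7, C3 and C9, and C3 is a stereocentre as drawn. On the product side, C9-C3 and O7-C2 are gone, and the ring has come apart into two separate molecules. No pair of atoms that is unbonded in the reactant is joined in the products. The ketene is `C[C:9](C)=[C:2]=O`, and it contains C9 and C2. C9-C2 rises to a double bond, which gives C2 two double bonds, one to C9 and one to its oxygen. The carbonyl compound is `[O:7]=[CH:3]C1OCCO1`, an aldehyde that contains C3 and O7. C3-O7 rises to a double bond, and C3 is no longer a stereocentre.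

A reaction energy is the difference between the separate, relaxed molecules of the two sides; the comparison is of electronic energies in the gas phase; only the level of the energy changes: the geometries are those of B3LYP-D3(BJ)/def2-SVP. This step's reaction energy is 33.0 kcal/mol at B3LYP/def2-SVP and 40.3 kcal/mol at B3LYP-D3(BJ)/def2-SVP; the shift is +7.3 kcal/mol. Within the class, over 167 counted steps, the same change of level shifts the reaction energy by +5.4 kcal/mol in the median, by +3.8 kcal/mol to +6.6 kcal/mol in eight of ten; this step, one of those counted, lies over that span. Given a further step of the class, add 5.4 kcal/mol to the value at B3LYP/def2-SVP, and the result estimates its reaction energy at B3LYP-D3(BJ)/def2-SVP; the margin is 1.6 kcal/mol, as far as that span reaches from the median; such a margin covers the move from one level to the other and says nothing of the error left at the second. Worked on this step, 33.0 kcal/mol plus 5.4 kcal/mol makes 38.4 kcal/mol; the value computed at B3LYP-D3(BJ)/def2-SVP is 40.3 kcal/mol, 1.9 kcal/mol away, outside the margin.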